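`CC(C)/[CH:6]=[S+:3]/[O-:5].c1ccc([C:1]#[CH:2])nc1`

Two new bonds have to be made, C6-C1 and O5-C2, and no bond has to be broken outright; C6-S3 drops to a single bond, and C1-C2 drops from a triple to a double bond. The whole change as drawn is `CC(C)/[CH:6]=[S+:3]/[O-:5].c1ccc([C:1]#[CH:2])nc1>>CC(C)[C@H:6]1[S:3][O:5][CH:2]=[C:1]1c1ccccn1`.

One partner is `CC(C)/[CH:6]=[S+:3]/[O-:5]`. Its reacting core is a chain of three atoms: C6 is double-bonded to S3, and S3 is single-bonded to O5. As drawn, S3 carries a formal positive charge and O5 a formal negative charge. C6 bears one hydrogen and an isopropyl group, and that group is drawn trans to O5 across the carbon-sulfur double bond.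

The other partner is `[CH:2]#[C:1]c1ccccn1`, a pyridine ring with an ethynyl group on the ring carbon next to the nitrogen. C1 is the alkyne carbon attached to that ring carbon. C2 is the terminal alkyne carbon and carries the alkyne's one hydrogen. The chain of C6, S3 and O5 supplies three atoms, and C1 and C2 supply two.

The product is `CC(C)[C@H:6]1[S:3][O:5][CH:2]=[C:1]1c1ccccn1`. It is a five-membered ring holding one sulfur, one oxygen and three carbons. Going round it, C6 is joined to S3, S3 to O5, O5 to C2, C2 to C1, and C1 back to C6. S3 and O5 carry no formal charge in this ring. The isopropyl group and its hydrogen stay on C6, which is drawn as a stereocentre with one defined configuration. The pyridine ring stays on C1, now a ring carbon next to C6, and the hydrogen stays on C2, which is bonded to O5.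

As drawn, this reaction is a 1,3-dipolar cycloaddition of a sulfine (a thiocarbonyl oxide) to an alkyne; a card of that class is counted over 49 such reactions that we have computed ourselves, each with a path that joins its two ends; all of them are computed here along the path that bonds the substituted carbon of the alkyne to the carbon end of the dipole, and vary in the group trans to the oxygen on the thiocarbonyl S-oxide's hydrogen-bearing carbon and in the group on the triple bond; this reaction, of which the same holds, is not among them. Energies are electronic energies at ωB97M-V/def2-TZVP//B3LYP-D3(BJ)/def2-SVP in the gas phase; a barrier counts from the separated molecules. On the card the middle eight tenths of the barriers run from 14.8 kcal/mol to 23.4 kcal/mol, around a median of 16.8 kcal/mol: that median is the estimate for this reaction. The card's test on itself: each member is left out in turn and given the median of the others; the mean absolute error is 2.6 kcal/mol, and 53% of the estimates lie within two kcal/mol. For this reaction the calculation gives a barrier of 19.4 kcal/mol. That lies inside the span of the card's middle eight tenths. At 2.6 kcal/mol too low, the estimate's miss is about as large as the card's mean error of 2.6 kcal/mol. At the saddle point, for C6-C1 the card's middle eight tenths run from 2.29 Å to 2.43 Å; the median of all, 2.35 Å, is the estimate; the calculated length, 2.38 Å, lies 0.03 Å from it; for O5-C2 the card's middle eight tenths run from 1.92 Å to 2.09 Å; the median of all, 2.02 Å, is the estimate; the calculated length, 1.97 Å, lies 0.05 Å from it. C6-C1 is the longer of the two forming bonds in the card's estimate and in the calculation alike. By how far its bonds have changed, this is an early transition state.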